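I begin at the reactant end of the path, where the drawing has two separate molecules. Here is the whole step, with labels on the reacting atoms: `COC(=O)[C:5](C)=[N+:6]=[N-:8].CC/[CH:4]=[N:2]/C>>CC[C@H:4]1[C@@:5](C)(C(=O)OC)[N:6]=[N:8][N:2]1C`.

The step drawn here, read from left to right, is a 1,3-dipolar cycloaddition of a diazo compound to an imine.

I read the left side now. In the diazo compound `COC(=O)[C:5](C)=[N+:6]=[N-:8]`, C5 carries a methyl group and an ester group. C5 is bound to N6, and N6 is bound to the end nitrogen N8. N6 has the formal positive charge. N8 has the formal negative charge. In the imine `CC/[CH:4]=[N:2]/C`, C4 carries an ethyl group and one hydrogen. C4 is double-bonded to N2, and N2 carries a methyl group.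

Now the right side: `CC[C@H:4]1[C@@:5](C)(C(=O)OC)[N:6]=[N:8][N:2]1C`. I walk round its ring: C4, C5, N6, N8, N2, and back to C4. That makes a ring of five atoms, with three nitrogens in a row. The formal charges are gone. N6 and N8 are joined by a double bond in this drawing. The methyl and ester groups remain on C5, the ethyl group remains on C4, and the methyl group remains on N2. C4 and C5 each carry four different substituents.

So two bonds form: C5-C4 and N8-N2. C4-N2 drops to a single bond. C5-N6 drops to a single bond.

The structures have told me what they can. I need numbers now. What follows is electronic energy at B3LYP-D3(BJ)/def2-SVP in the gas phase, with each barrier counted from the complex of the two partners, wherever nothing else is named. The bond orders are of Wiberg's kind, in the IAO basis and the charges are IAO charges.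

I watch two pairs of atoms: C5 with C4, and N8 with N2. 26% of the way along the stretch of the path in which the bonds change, the electronic energy at B3LYP-D3(BJ)/def2-SVP in the gas phase lies 22.2 kcal/mol above the complex of the two partners; C5-C4 measures 2.31 Å (bond order 0.21), N8-N2 measures 2.24 Å (0.17).

Where does the transition state lie? The transition state lies at 44% of the stretch of the path in which the bonds change.

How high does it stand? The calculation gives a 26.2 kcal/mol barrier at B3LYP-D3(BJ)/def2-SVP in the gas phase, in electronic energy, above the complex of the two partners. Beside it stands a 27.6 kcal/mol barrier at ωB97M-V/def2-TZVP//B3LYP-D3(BJ)/def2-SVP in the gas phase, in electronic energy, above the complex of the two partners.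

How far have the two forming bonds come at that point? At the transition state the two forming bonds stand, on average, at 41% of their change in bond order; under 40% counts as early and over 60% as late, so it is central; the per cent of the stretch measures something else, the place on the way.

I note that and move on. Along the path the bonds change in one stage.

I return to C5-C4 and N8-N2. 74% of the way along the stretch of the path in which the bonds change, the electronic energy at B3LYP-D3(BJ)/def2-SVP in the gas phase lies 11.4 kcal/mol above the complex of the two partners; C5-C4 measures 1.72 Å (bond order 0.85), N8-N2 measures 1.74 Å (0.78).

From the point at 74% of that stretch the energy has 22.4 kcal/mol yet to fall to the minimum at the product end of the path. The step has a -11.0 kcal/mol reaction energy at B3LYP-D3(BJ)/def2-SVP in the gas phase, in electronic energy, between the minima at the two ends of the path.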